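How much does the barrier of this ring-forming reaction shift when I swap one group on the side chain of the aldehyde, and what else shifts with it?

Start with what stays the same. The diene `C/[CH:8]=[CH:7]/[CH:3]=[CH2:6]` is common to both reactions, and the reacting part of the aldehyde is common too. The methoxymethyl member is drawn as `C/[CH:8]=[CH:7]/[CH:3]=[CH2:6].COCC[CH:9]=[O:1]>>COCC[C@H:9]1[CH2:6][CH:3]=[CH:7][C@@H:8](C)[O:1]1`. Follow the labels: C6 of the diene joins the aldehyde carbon C9, and C8 at its other end joins the aldehyde oxygen O1. Those two new bonds close a six-membered ring made of O1, C9, C6, C3, C7 and C8. Inside that ring, C3-C7 rises to a double bond. The carbon-oxygen bond C9-O1 drops to a single bond, and so do the diene's double bonds C3-C6 and C7-C8.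

What differs is the aldehyde: `COCC[CH:9]=[O:1]` in the methoxymethyl member and `CN(C)C(=O)C[CH:9]=[O:1]` in the dimethylcarbamoyl member. In each, C9 carries a methylene group, and the varied group hangs on that methylene. No bond forms or breaks at the methylene, and the varied group touches no reacting atom: it is attached to the neighbour of C9.

Several questions are open now. How high is the barrier in each member? How far has each new bond come at the transition state? Where does the step end?

Begin with the energies. For this pair, unless the sentence names something else, read every energy as electronic energy at ωB97M-V/def2-TZVP on geometries from B3LYP-D3(BJ)/def2-SVP in the gas phase and every barrier as measured from the separated molecules. On that footing, going from the dimethylcarbamoyl member to the methoxymethyl member raises the barrier in electronic energy above the separated molecules at ωB97M-V/def2-TZVP//B3LYP-D3(BJ)/def2-SVP in the gas phase by 3.0 kcal/mol, from 21.5 kcal/mol to 24.5 kcal/mol.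

Now look inside the two transition states. In each member the reacting atoms form a ring of six atoms, and the arrangement is endo. To compare them bond by bond, by bond order is meant the Wiberg bond order in the IAO basis, at B3LYP-D3(BJ)/def2-SVP. The varied group stands nearest C9, and the bond to ask about next is C6-C9, then C8-O1. How far has each one travelled, and how evenly? The two members are about the same in the mean share of their change in bond order that the two forming bonds have made, the share of its change in bond order that C6-C9 has made, the share of its change in bond order that C8-O1 has made and the synchronicity, all at the transition state.

Within one member the two new bonds can also be set against each other: C6-C9 is further along than C8-O1 at the transition state of the dimethylcarbamoyl member. And the place of the saddle point along the path? The transition state is central in both members.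

That leaves the end of the step, the product ring in each member. The reaction energy in electronic energy between the separate, relaxed molecules of the two sides at ωB97M-V/def2-TZVP//B3LYP-D3(BJ)/def2-SVP in the gas phase for the dimethylcarbamoyl member, -29.8 kcal/mol, and that for the methoxymethyl member, -29.3 kcal/mol, are about the same.

Finally, the barriers can be read with the method that produced the geometries: the barrier in electronic energy above the separated molecules at B3LYP-D3(BJ)/def2-SVP in the gas phase for the dimethylcarbamoyl member, 16.4 kcal/mol, is lower than that for the methoxymethyl member, 19.8 kcal/mol.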